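`C1CC1[C:9]([CH:5]=[CH2:6])=[CH2:1].N#C[C:8]#[C:4]C#N`

Which bonds change in this step, and what does its barrier come to in two kinds of calculation, set beside the other steps of its class?

The groups on the reacting atoms can be read off the drawn structures: a cyclopropyl group stands on C9 of one molecule, and a cyano group stands on each of C4 and C8 of the other, in the reaction `C1CC1[C:9]([CH:5]=[CH2:6])=[CH2:1].N#C[C:8]#[C:4]C#N>>N#C[C:8]1=[C:4](C#N)[CH2:1][C:9](C2CC2)=[CH:5][CH2:6]1`.

As drawn, from left to right, this step is a Diels-Alder reaction with an alkyne as the dienophile.

The diene `C1CC1[C:9]([CH:5]=[CH2:6])=[CH2:1]` is an open chain of four carbons, C1, C9, C5 and C6, with double bonds at C9-C1 and C6-C5 and a single bond at C5-C9. Its two ends, C1 and C6, are methylene ends, each bearing two hydrogens. C5 bears one hydrogen, and C9 bears none: its third neighbour is the cyclopropyl group. The alkyne `N#C[C:8]#[C:4]C#N` has two carbons joined by a triple bond, C8-C4, and neither bears a hydrogen.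

Two bonds form: C6-C8 joins one methylene end to one alkyne carbon, and C1-C4 joins the other methylene end to the other alkyne carbon. C9-C1 drops to a single bond. C6-C5 drops to a single bond. C5-C9 rises to a double bond. C8-C4, a triple bond in the alkyne, is a double bond in the product. As drawn, no hydrogen moves between atoms.

New in the product `N#C[C:8]1=[C:4](C#N)[CH2:1][C:9](C2CC2)=[CH:5][CH2:6]1` is a six-membered carbon ring, closed by those two bonds. C1 and C6 are now ring methylene groups, C4 and C8 each still bear a cyano group, and C9 bears the intact cyclopropyl group.

Geometries from B3LYP-D3(BJ)/def2-SVP; on them electronic energies in the gas phase, barriers from the separated molecules. +0.3 kcal/mol: by so much this step's barrier moves from M06-2X/def2-TZVP, 13.6 kcal/mol, to ωB97M-V/def2-TZVP, 13.9 kcal/mol. That move has a median of +0.1 kcal/mol in its class (78 steps computed alike) and runs from -0.5 kcal/mol to +0.7 kcal/mol in eight of ten: this step lies inside that span. A small median move, +0.1 kcal/mol: on a next step of this class computed alike allow for 0.6 kcal/mol around the barrier at M06-2X/def2-TZVP with the median added: so near the sum came to the barrier at ωB97M-V/def2-TZVP in eight of ten or more of these steps. This step's own sum, 13.7 kcal/mol, misses its barrier at ωB97M-V/def2-TZVP by 0.2 kcal/mol: within the allowance.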